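The bonds to be made and broken are read from the reaction as drawn, `COc1ccccc1[N+:7]([CH-:8][C:2](C)=[CH2:5])=[CH2:9]>>COc1ccccc1[N:7]1[CH:8]=[C:2](C)[CH2:5][CH2:9]1`. One bond forms, C9-C5, and no bond is drawn as breaking. The atoms C9, N7, C8, C2 and C5 make up an open chain in the reactant, with C9 and C5 at its two ends, and a five-membered ring in the product. In the drawing, N7-C9 drops to a single bond, C2-C5 drops to a single bond, and C8-C2 rises to a double bond. N7 bears a formal positive charge and C8 a formal negative one in the reactant; the product carries neither charge. N7 keeps its aryl ring with the methoxy group in the ortho position, and C2 keeps its methyl group. The step drawn here, read from left to right, is a 1,5-electrocyclisation of a C-vinyl azomethine ylide.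

The saddle point of this ring closure and the minima on both sides were optimised at B3LYP-D3(BJ)/def2-SVP, and each of the remaining levels is a single point on those geometries. How high is the barrier at each level? And how far does the reaction energy differ from one level to the next? The level is B3LYP-D3(BJ)/def2-SVP in the gas phase and the energies are given in electronic energy, unless something else is named; a barrier is counted from the reactant at its lowest located minimum.

The shifts come ahead of the barriers themselves. Take first the level that differs from the optimisation in its basis set as well: in electronic energy in the gas phase, the change from B3LYP-D3(BJ)/def2-SVP to M06-2X/6-31G(d)//B3LYP-D3(BJ)/def2-SVP lowers the barrier, counted from the reactant at its lowest located minimum, by 1.5 kcal/mol. Next, with the basis set of the optimisation kept, in electronic energy in the gas phase, the change from B3LYP-D3(BJ)/def2-SVP to PBE0-D3(BJ)/def2-SVP//B3LYP-D3(BJ)/def2-SVP moves the barrier, counted from the reactant at its lowest located minimum, by 0.9 kcal/mol, which counts as about the same. With that basis set kept once again, in electronic energy in the gas phase, the change from B3LYP-D3(BJ)/def2-SVP to ωB97X-D/def2-SVP//B3LYP-D3(BJ)/def2-SVP moves the barrier, counted from the reactant at its lowest located minimum, by 0.1 kcal/mol, which counts as about the same.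

Now the barriers themselves. For the climb to the saddle point of the ring closure, keeping the structures of the saddle point and of the minima on both sides as B3LYP-D3(BJ)/def2-SVP gave them, the barrier in electronic energy above the reactant at its lowest located minimum in the gas phase is 8.8 kcal/mol at B3LYP-D3(BJ)/def2-SVP, 7.3 kcal/mol at M06-2X/6-31G(d), 7.9 kcal/mol at PBE0-D3(BJ)/def2-SVP and 8.7 kcal/mol at ωB97X-D/def2-SVP.

The closed ring lies at the far end of the path. The step comes with a reaction energy of -44.4 kcal/mol at B3LYP-D3(BJ)/def2-SVP in the gas phase, in electronic energy, between the reactant and the product, each at its lowest located minimum. The first single point gives a reaction energy of -51.6 kcal/mol at M06-2X/6-31G(d)//B3LYP-D3(BJ)/def2-SVP in the gas phase, in electronic energy, between the reactant and the product, each at its lowest located minimum. Next stands a reaction energy of -50.9 kcal/mol at PBE0-D3(BJ)/def2-SVP//B3LYP-D3(BJ)/def2-SVP in the gas phase, in electronic energy, between the reactant and the product, each at its lowest located minimum. The series closes with a reaction energy of -51.4 kcal/mol at ωB97X-D/def2-SVP//B3LYP-D3(BJ)/def2-SVP in the gas phase, in electronic energy, between the reactant and the product, each at its lowest located minimum. Outside that comparison, ωB97M-V/def2-TZVP, which benchmarks usually find more accurate, gives this step a reaction energy of -48.1 kcal/mol on the same geometries.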